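How high is the barrier for this step, and how does its transition state look: `COC[C@H:6]([F:4])[CH2:5][SiH2:1]C>>COC[CH:6]=[CH2:5].C[SiH2:1][F:4]`?

Seeing only these structures, the forecaster pictured Si1 on C5 reaching over to F4 on the neighbouring carbon C6. The step drawn here, read from left to right, is a four-centre beta-elimination of a 2-substituted ethylsilane.

Let us read the drawing together before we go on. C6 bears F4 and a methoxymethyl group, and C5 is a methylene joined to Si1. Si1 carries a methyl group and two hydrogens as well. On the right of the arrow stand the alkene `[CH2:5]=[CH:6]COC` and the silicon product `C[SiH2:1][F:4]`. Si1-F4 forms, Si1-C5 and C6-F4 break, and C5-C6 rises to a double bond.

Now follow the forecaster's thinking, since each of its guesses will be checked in turn. The forecaster expected all of these changes to run through one ring of the atoms Si1, C5, C6 and F4. The forecaster reasoned that the strong new silicon-fluorine bond would make the step run strongly downhill. That pull should bring the transition state toward the reactant side. The forecaster argued that both breaking bonds would have to stretch a good way before the new bond could pay for them. It concluded that the transition state would be central.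

On the height of the climb, the forecaster thought that a relatively weak silicon-carbon bond would keep the barrier down. It thought that losing the carbon-fluorine bond would be costly, and it guessed a figure from those two considerations. The forecaster expected Si1-C5 to stretch beyond its normal value, and it expected Si1-F4 to stay somewhat beyond its length in the product. It guessed a figure for each of these distances too.

Now we can turn to the calculation. Energies are given in electronic energy at ωB97M-V/def2-TZVP//B3LYP-D3(BJ)/def2-SVP in the gas phase and a barrier is counted from the minimum at the reactant end of the path, unless something else is named. The path runs in one stage. For the height of this single climb, the calculation arrives at a barrier of 34.9 kcal/mol at ωB97M-V/def2-TZVP//B3LYP-D3(BJ)/def2-SVP in the gas phase, in electronic energy, above the minimum at the reactant end of the path. The blind forecast of 38.0 kcal/mol for the barrier in electronic energy above the minimum at the reactant end of the path at ωB97M-V/def2-TZVP//B3LYP-D3(BJ)/def2-SVP in the gas phase lies 3.1 kcal/mol over the calculated value. Looking across the whole step, the computed balance is a -19.4 kcal/mol reaction energy at ωB97M-V/def2-TZVP//B3LYP-D3(BJ)/def2-SVP in the gas phase, in electronic energy, between the minima at the two ends of the path.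

Next, take the distances one bond at a time. The bond that breaks at silicon has Si1-C5 measuring 1.90 Å at the reactant end of the path, then Si1-C5 measuring 2.15 Å at the transition state. The forecast of 2.15 Å for Si1-C5 is exactly the calculated value and counts as a hit. The new bond is the next to look at, with Si1-F4 measuring 1.64 Å at the product end of the path and Si1-F4 measuring 1.89 Å at the transition state. The forecast of 1.85 Å for Si1-F4 is 0.04 Å shorter than the calculated value and counts as a hit. The bond that breaks at carbon, the third of the set, has C6-F4 measuring 1.40 Å at the reactant end of the path, then C6-F4 measuring 1.84 Å at the transition state.

Distances are one view of the saddle point, and electrons give us another. The charges are IAO charges and the bond orders are of Wiberg's kind, in the IAO basis, at B3LYP-D3(BJ)/def2-SVP. Start with the charges, taken in pairs along the path. The calculation places -0.33 e on F4 at the reactant end of the path, then -0.47 e on F4 at the transition state. Silicon is the partner of that atom, with 0.80 e on Si1 at the reactant end of the path, then 0.92 e on Si1 at the transition state. For the methylene carbon, the pair is -0.54 e on C5 at the reactant end of the path and -0.49 e on C5 at the transition state. For the carbon bearing the fluorine, the pair is 0.19 e on C6 at the reactant end of the path and 0.12 e on C6 at the transition state.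

Now the bonds themselves, at the saddle point. Here we meet a bond order of 0.37 for Si1-F4, a bond order of 0.51 for Si1-C5 and a bond order of 0.35 for C6-F4. The link between the two carbons shows a bond order of 1.35 for C5-C6.

How far has each bond come on its own scale? Bond by bond, Si1-F4 stands at 53% of its change in bond order; Si1-C5 stands at 44% of its change in bond order; and C6-F4 stands at 59% of its change in bond order. At the transition state, C6-F4 is further along than Si1-C5. The three forming and breaking bonds have made 52% of their change in bond order on average at the transition state, with a synchronicity of 0.92 at the transition state. On the overall look of the saddle point, the blind forecast that the transition state would be central holds: the saddle point is central.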